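Each reacting carbon here bears a methyl group and an amino group beside its carbon-nitrogen double bond, and each reacting nitrogen bears one hydrogen. The reaction as drawn is `[H]/[N:9]=[C:6](/C)N.[H]/[N:7]=[C:3](/C)N>>C[C@:6]1(N)[NH:9][C@@:3](C)(N)[NH:7]1`. A class means here the same pattern of bonds that form, break or change their order, between the same elements; its members are steps of two public data sets, computed anew.

Both partners are the same compound, acetamidine. Its central carbon bears a methyl group, an amino group and a double bond to an imine nitrogen, and that nitrogen carries a hydrogen. In one molecule the double bond joins C6 and N9; in the other it joins C3 and N7. The amino nitrogens and the methyl carbons carry no labels, and no bond to them changes as drawn: the amino groups stay on C3 and C6, and so do the methyl groups.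

The chemistry is confined to the two imine units, which meet head to tail. C3-N9 forms. N7-C6 forms. Each carbon of one molecule thus takes on the imine nitrogen of the other. C3-N7 drops to a single bond, and C6-N9 drops to a single bond. Nothing leaves, and no bond is drawn as broken. The hydrogen on each imine nitrogen stays where it is. At the saddle point the reacting atoms form a ring of four atoms.

New in the product is a four-membered ring in which carbon and nitrogen alternate. C3 and C6 each bear a methyl group, an amino group and two ring nitrogens, all on single bonds, while N7 and N9 each bear a hydrogen and two ring carbons.

Both barriers are electronic energies in the gas phase, counted from the separated molecules, on geometries from B3LYP-D3(BJ)/def2-SVP. -6.6 kcal/mol: by so much this step's barrier moves from B3LYP/def2-SVP, 52.0 kcal/mol, to B3LYP-D3(BJ)/def2-SVP, 45.4 kcal/mol. Over 31 steps of the class, computed alike, that change has a median of -6.5 kcal/mol; its middle eight tenths run from -6.9 kcal/mol to -5.5 kcal/mol: this step lies inside that span. In eight of ten or more of these steps the class's median, added to the barrier at B3LYP/def2-SVP, gave the barrier at B3LYP-D3(BJ)/def2-SVP to within 1.0 kcal/mol: on a next step of the class computed alike allow for that much. For this step the sum is 45.5 kcal/mol and the barrier at B3LYP-D3(BJ)/def2-SVP 45.4 kcal/mol: 0.1 kcal/mol apart, within the allowance; with nothing added the two barriers lie 6.6 kcal/mol apart; this step is itself among the 31 steps counted.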